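`C[C:8]([CH3:1])=[CH:6][N-:5][N+:7]#[C:3]C1CC1`

You have one bond to make, H1-C3, and one to break, H1-C1, in this reaction: `C[C:8]([CH3:1])=[CH:6][N-:5][N+:7]#[C:3]C1CC1>>C[C:8](=[CH2:1])/[CH:6]=[N:5]\[N:7]=[CH:3]\C1CC1`. The step drawn here, read from left to right, is a [1,6] shift of hydrogen from a methyl group, cis to the dipole on the far carbon of the vinyl group, to the nitrile carbon of an N-vinyl nitrile imine, giving an azine. This shift is one of two rival steps of this nitrile imine, and this calculation does not show it to beat the other, ring closure to a 4H-pyrazole. What are you looking at on the left? C3 is the nitrile carbon: it carries a cyclopropyl ring and is drawn with a triple bond to N7, which bears the positive formal charge, while its neighbour N5 bears the negative one. N5 is attached to C6, a vinyl carbon with one hydrogen, and C6 is double-bonded to C8. C8 carries two methyl groups, and C1 is the one that gives up H1. Where does the hydrogen land? On C3, the sixth atom of the chain C1, C8, C6, N5, N7, C3. What is new on the right, in `[CH2:1]=[C:8](C)/[CH:6]=[N:5]\[N:7]=[CH:3]\C1CC1`? C1-C8 rises to a double bond, which makes C1 a methylene end. C6-N5 rises to a double bond, and C8-C6 drops to a single bond. N7-C3 is drawn double, and C3 now bears the former H1 and the cyclopropyl ring. The product carries no formal charge. Gas phase, electronic energies, barriers from the reactant at its lowest located minimum; the geometries come from B3LYP-D3(BJ)/def2-SVP. This step's barrier reads 27.9 kcal/mol at B3LYP/def2-SVP and 25.1 kcal/mol at B3LYP-D3(BJ)/def2-SVP, a move by -2.8 kcal/mol. Computed alike, 99 steps of its class show a median move of -2.5 kcal/mol; eight of ten are found in the span from -3.3 kcal/mol to -0.9 kcal/mol: this step lies inside that span. With the median of the class added, the barrier at B3LYP/def2-SVP met the one at B3LYP-D3(BJ)/def2-SVP within 1.6 kcal/mol in eight of ten or more of the counted steps; the same sum and allowance serve for a next step computed alike. Left as it stands, this step's 27.9 kcal/mol at B3LYP/def2-SVP lies 2.8 kcal/mol from its barrier at B3LYP-D3(BJ)/def2-SVP; counting the median in, the sum is 25.4 kcal/mol, the distance 0.3 kcal/mol: within the allowance. This step is itself among the 99 steps counted.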